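`C/[CH:5]=[N:6]\[CH:1](N)[CH:2]=O`

The reacting atoms C1, C2, C5 and N6 form a ring of four atoms at the saddle point of this step: `C/[CH:5]=[N:6]\[CH:1](N)[CH:2]=O>>C[CH:5](/[N:6]=[CH:1]\N)[CH:2]=O`. Sorted by what happens to the bonds, this step stands with steps that start from one molecule, from two public data sets, recomputed at one level, in which likewise a carbon-carbon bond forms, a carbon-carbon bond breaks, a carbon-nitrogen single bond becomes a double bond and a carbon-nitrogen double bond becomes a single bond. The class takes in which changing bonds share an atom and leaves out all else in a structure; in size the members go up to 10 non-hydrogen atoms.

Reactant and product are open-chain isomers. The reactant has an imine at one end and an aldehyde at the other. C5 is the imine carbon: it bears a methyl group and one hydrogen, and its double bond runs to N6. N6 has no hydrogen and carries C1 as its second neighbour. C1 is a saturated carbon with four neighbours: N6, an amino group, one hydrogen and C2. C2 is the aldehyde carbon, with one hydrogen and a double bond to oxygen. Now the changes, all in one step: C2-C5 forms, C1-C2 breaks, C1-N6 rises to a double bond and C5-N6 drops to a single bond. The product is new in two places. C5 is now a saturated carbon bearing the formyl group beside its methyl group, its hydrogen and N6. C1, with its amino group and hydrogen, is now doubly bonded to N6; the new unit is a formamidine.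

B3LYP-D3(BJ)/def2-SVP for energies, geometries and harmonic frequencies alike, an ideal gas at 298.15 K and 1 atm; in this class one molecule passes through the saddle point, and barriers count from the minimum at the reactant end of the path. The Gibbs free energy of activation is the electronic barrier plus the changes in zero-point energy and thermal enthalpy, plus the entropy term, which is minus the temperature times the change in entropy. In free energy the barrier of this step reads 56.2 kcal/mol, in electronic energy 56.8 kcal/mol: they differ by the correction, -0.6 kcal/mol. -2.2 kcal/mol is the median correction over 139 of the class's steps, and -4.0 kcal/mol to -0.6 kcal/mol holds four in five of them; the step told here lies at the upper end of that range. A margin of 1.8 kcal/mol around the electronic barrier less 2.2 kcal/mol took in at least four in five of these steps: keep it for a further step. Checked on this step itself: 54.6 kcal/mol from the rule, 56.2 kcal/mol from the calculation, a distance of 1.6 kcal/mol, inside the margin.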